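What could the forecaster see? Two drawn molecules, the product, the list of bonds that change, and the question. What not? Any number from the calculation. I start where it started, with the structures.

I name the pieces of the puzzle: partner A is `[CH:9]#[N+:6][CH2-:5]`, which bears C5, N6 and C9, and partner B is `CN(C)/[CH:4]=[CH:8]/C#N`, which bears C4 and C8. The whole step is `[CH:9]#[N+:6][CH2-:5].CN(C)/[CH:4]=[CH:8]/C#N>>CN(C)[C@H:4]1[CH:9]=[N:6][CH2:5][C@@H:8]1C#N`. I read off the drawing. Partner A is a chain of three heavy atoms, C9, N6, C5. N6 bears a formal positive charge and C5 a formal negative one. Partner B has a double bond between C4 and C8. A dimethylamino group stands on C4. A cyano group stands on C8. The product is a ring of five atoms, `CN(C)[C@H:4]1[CH:9]=[N:6][CH2:5][C@@H:8]1C#N`. To get there, C9-C4 forms and C5-C8 forms. In the drawing, C4-C8 drops to a single bond and N6-C9 drops from a triple to a double bond. That is all the drawing tells me.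

Now the reasoning of the forecaster, kept short. The forecaster pictured C5 as the nucleophilic end of the three-atom chain, probably mistakenly, since in a simple nitrile ylide that end is usually the nitrile carbon, here C9. It reasoned that the amino group would push electron density toward C8. To the forecaster, the pairing of C5 with C8 was therefore a polarity match short of the best one, so it expected the step to be somewhat harder than the other orientation would be. The forecaster judged the three-atom partner to be a species of high energy, and it expected the addition to stay fast all the same. The barrier should then be low. The forecaster reasoned that two new sigma bonds made from such a partner would release much energy. It inferred that the transition state should lie early, with both new bonds still long. The forecaster argued that positive character left on C4 would be steadied by the amino group. It expected C5-C8 to be the shorter of the two contacts at the saddle point and C9-C4 the longer one.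

I turn to the calculation. Geometry comes before energy. At the saddle point I look at one contact and find a C9-C4 distance of 2.37 Å at the transition state. On that contact, the forecast of 2.50 Å for C9-C4 was 0.13 Å too long, which counts as a hit. The ring's other new contact comes next, with a C5-C8 distance of 2.34 Å. The forecast of 2.20 Å for C5-C8 was 0.14 Å too short, which counts as a hit. For scale, I note where each contact ends up. The optimised product has a C9-C4 distance of 1.53 Å at the product end of the path and a C5-C8 distance of 1.56 Å.

How far have the bonds come? I need a convention here: charges are IAO charges and bond orders are Wiberg bond orders in the IAO basis, at B3LYP-D3(BJ)/def2-SVP. With that fixed, C9-C4 has covered 30% of the way to its product bond order at the transition state. Likewise, C5-C8 has covered 30% of the way to its product bond order. The old double bond of partner B shows a bond order of 1.39 for C4-C8. Where the saddle point lies on the way: the blind forecast that the transition state would be early holds: the transition state is early.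

What does reaching this geometry cost each molecule? Energies need their own convention, so I fix it now: barriers are counted from the separated molecules; unless something else is named they are given in electronic energy, in the gas phase, at ωB97M-V/def2-TZVP//B3LYP-D3(BJ)/def2-SVP. Bending partner A into its shape at the saddle point takes an electronic distortion energy of partner A of 15.2 kcal/mol at B3LYP-D3(BJ)/def2-SVP in the gas phase. For the alkene I read an electronic distortion energy of partner B of 8.7 kcal/mol at B3LYP-D3(BJ)/def2-SVP in the gas phase. Against these stands an electronic interaction energy of -17.7 kcal/mol between the two distorted partners at the transition state at B3LYP-D3(BJ)/def2-SVP in the gas phase.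

I also want the end of the path. The ring closure comes with a reaction energy in electronic energy between the separate, relaxed molecules of the two sides at ωB97M-V/def2-TZVP//B3LYP-D3(BJ)/def2-SVP in the gas phase that comes to -64.8 kcal/mol.

How do the methods spread? One of them gives a barrier of 11.6 kcal/mol in electronic energy above the separated molecules at B3LYP/6-31G(d)//B3LYP-D3(BJ)/def2-SVP in the gas phase. Another gives a barrier of 8.2 kcal/mol in electronic energy above the separated molecules at M06-2X/def2-TZVP//B3LYP-D3(BJ)/def2-SVP in the gas phase. I commit to the reference method for the height of the climb, which is a barrier of 7.6 kcal/mol in electronic energy above the separated molecules at ωB97M-V/def2-TZVP//B3LYP-D3(BJ)/def2-SVP in the gas phase. As to that height, the blind forecast of 9.0 kcal/mol for the barrier in electronic energy above the separated molecules at ωB97M-V/def2-TZVP//B3LYP-D3(BJ)/def2-SVP in the gas phase was 1.4 kcal/mol too high, which counts as a hit.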